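The bonds to sort out in `C[C@@H:8]1[C:3](=O)[NH:9][CH2:1]1>>C[CH:8]=[CH2:1].O=[C:3]=[NH:9]`: C8-C3 and C1-N9 break, while C8-C1 and N9-C3 each rise to a double bond. The steps of its class are taken from two public data sets and computed anew: those in which the same pattern of bonds between the same elements forms, breaks and changes in order. The reactant, `C[C@H:8]1[CH2:1][NH:9][C:3]1=O`, is a four-membered lactam carrying one methyl group. Walking round its ring: C8 is bonded to C3, C3 to N9, N9 to C1, and C1 back to C8. Each of the four ring bonds is one of the four bonds that change. C3 is the carbonyl carbon of the amide, and its double bond to the oxygen outside the ring is drawn the same on both sides of the arrow. N9 is the amide nitrogen and bears one hydrogen. C1 is a methylene carbon. C8 bears one hydrogen and the methyl group, and it is the one stereocentre of the reactant. No hydrogen changes partner anywhere in this step, and the methyl group stays on C8. Cutting C8-C3 and C1-N9 splits the ring across into two fragments of two ring atoms each: C8 with C1, and C3 with N9. One fragment is propene, `[CH2:1]=[CH:8]C`, whose new double bond is C8-C1, with C1 now a terminal methylene and the stereocentre at C8 gone. The other is isocyanic acid, `[NH:9]=[C:3]=O`, whose new double bond is N9-C3, leaving C3 with two double bonds and N9 with its hydrogen. Every species as drawn is neutral, with one molecule on the left and two on the right. Geometries from B3LYP-D3(BJ)/def2-SVP; on them electronic energies in the gas phase, barriers from the minimum at the reactant end of the path. This step's barrier reads 56.0 kcal/mol at M06-2X/def2-TZVP and 55.7 kcal/mol at ωB97M-V/def2-TZVP, a move by -0.3 kcal/mol. Its class, 85 steps computed alike, has a median of +0.6 kcal/mol for that change, with eight of ten from -0.3 kcal/mol to +1.7 kcal/mol: this step lies at the lower edge of that span. For a next step of this class computed alike: add the class's median to the barrier at M06-2X/def2-TZVP and allow for 1.1 kcal/mol: in eight of ten or more of these steps the sum lay that near the barrier at ωB97M-V/def2-TZVP. On this step itself 56.0 kcal/mol with the median added gives 56.6 kcal/mol, 0.9 kcal/mol from the 55.7 kcal/mol at ωB97M-V/def2-TZVP: within that allowance; without the median added the miss is 0.3 kcal/mol; this step is one of the 85 steps counted.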